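Let us begin with the bonds that change, read off the drawing: `[H]/N=[C:9]1\OC[C@@H:2]1[NH2:6]>>[H]/N=[C:9]1\OC[CH-:2][NH2+:6]1`. On the left we have a four-membered ring holding an oxygen, a methylene, a stereocentre that carries a primary amino group, and a carbon with an exocyclic imine. On the right the ring has five members, with the nitrogen inside it as an ammonium and a carbanion next to it. N6-C9 forms and C2-C9 breaks.

The IAO charges on the labelled atoms, at B3LYP-D3(BJ)/def2-SVP, in e, each at the reactant end of the path, at the transition state and at the product end: C2 -0.04, -0.24, -0.49; C9 0.35, 0.43, 0.44; N6 -0.55, -0.30, -0.20.

C2 is the ring carbon that bears the amino group on the left and is drawn as the carbanion on the right, between the ammonium nitrogen and the methylene; in the calculation, among the labelled atoms C2 has become more negative by 0.20 e on the way to the transition state, more than any other. N6 is the nitrogen of that amino group, drawn neutral outside the ring on the left and with a formal positive charge inside the ring on the right, and the largest shift toward positive charge among the labelled atoms on the way to the transition state is N6's: 0.25 e.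

Again reactant end, transition state, product end of the path: the Wiberg orders (IAO basis, at B3LYP-D3(BJ)/def2-SVP) of the bonds that change: N6-C9 0.01, 0.65, 0.88; C2-C9 0.95, 0.57, 0.02.

Both bonds meet at C9, the imine carbon, which keeps its ring oxygen on both sides of the arrow. How do N6-C9 and C2-C9 stand at the saddle point? We find that among the bonds that form or break the one furthest along at the transition state is N6-C9, which forms, at 74% of its change in bond order; the one least far along is C2-C9, which breaks, at 41%. The synchronicity at the transition state is 0.71: it is counted over the bonds that form or break (N6-C9 and C2-C9), and 1 would mean that all of them have gone through the same share of their change in bond order. The transition state has a single imaginary frequency of 509i cm-1; the stretching of the two forming and breaking bonds in that mode is shared about evenly: N6-C9 51%, C2-C9 49%.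

For the amino nitrogen to take the place of the ring carbon at the imine carbon, the computed path has a 65.8 kcal/mol barrier in electronic energy above the minimum at the reactant end of the path at ωB97M-V/def2-TZVP//B3LYP-D3(BJ)/def2-SVP in the gas phase.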